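Student: When someone quotes "the barrier" for this cycloaddition, which number do they mean?

Tutor: Let us begin with the bonds. The diene `Fc1ccc(/[CH:2]=[CH:7]/[CH:4]=[CH2:3])cc1` meets ethene `[CH2:5]=[CH2:9]`. Two bonds form: C3-C5 is a new bond, and C2-C9 is a new bond. Inside the diene, C3-C4 drops to a single bond and C7-C2 drops to a single bond, while C4-C7 rises to a double bond. In ethene, C5-C9 drops to a single bond. No bond breaks outright. The result is `Fc1ccc([C@H:2]2[CH:7]=[CH:4][CH2:3][CH2:5][CH2:9]2)cc1`, a cyclohexene that carries the fluorophenyl group on C2. At the transition state the reacting atoms form a ring of six atoms.

All of that can be read from the drawings. What the drawings leave open is the height of the saddle point. How high is it, and counted from where? Does the number stay put when the same geometries are evaluated with another functional? Does a continuum solvent move it?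

An energy needs a convention, and here it is: energies are given in electronic energy at ωB97M-V/def2-TZVP//B3LYP-D3(BJ)/def2-SVP in the gas phase, unless something else is named, and a barrier is counted from the separated molecules. With that convention, the calculation finds a 21.4 kcal/mol barrier in electronic energy above the separated molecules at ωB97M-V/def2-TZVP//B3LYP-D3(BJ)/def2-SVP in the gas phase.

Now the starting point of the count. Two molecules that approach each other can settle into a complex on the way to the saddle point, and that complex is a second possible zero. From there the same saddle point shows a 21.3 kcal/mol barrier in electronic energy above the complex of the two partners at ωB97M-V/def2-TZVP//B3LYP-D3(BJ)/def2-SVP in the gas phase. At the level of the geometries the same question can be put, and the barrier in electronic energy at B3LYP-D3(BJ)/def2-SVP in the gas phase counted from the complex of the two partners and that counted from the separated molecules lie 0.4 kcal/mol apart, which counts as about the same. The depth of the complex is no sharp number here: in a double-zeta basis close partners borrow each other's basis functions, and that lowers both the complex and the transition state by a few kcal/mol against the separated molecules.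

Next the level of theory. The structures are left untouched and only the energy is evaluated anew: keeping the structures of the saddle point and of the minima on both sides as B3LYP-D3(BJ)/def2-SVP gave them, the barrier in electronic energy above the separated molecules in the gas phase is 15.9 kcal/mol at B3LYP-D3(BJ)/def2-SVP, 17.3 kcal/mol at M06-2X/6-31G(d), 20.8 kcal/mol at ωB97X-D/6-311+G(d,p) and 21.4 kcal/mol at ωB97M-V/def2-TZVP. Measured against the geometry's own level, in electronic energy in the gas phase, the change from B3LYP-D3(BJ)/def2-SVP to M06-2X/6-31G(d)//B3LYP-D3(BJ)/def2-SVP raises the barrier, counted from the separated molecules, by 1.5 kcal/mol. For the next functional, in electronic energy in the gas phase, the change from B3LYP-D3(BJ)/def2-SVP to ωB97X-D/6-311+G(d,p)//B3LYP-D3(BJ)/def2-SVP raises the barrier, counted from the separated molecules, by 4.9 kcal/mol.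

What remains is the medium, and two solvents are each described by two continuum models. For toluene, going from the gas phase to a conductor-like polarizable continuum model of toluene at B3LYP-D3(BJ)/def2-SVP, in electronic energy, moves the barrier, counted from the separated molecules, by 0.5 kcal/mol, which counts as about the same. With the other model of toluene, going from the gas phase to the SMD (solvation model based on density) continuum model of toluene at B3LYP-D3(BJ)/def2-SVP, in electronic energy, moves the barrier, counted from the separated molecules, by 0.1 kcal/mol, which counts as about the same. For acetonitrile, going from the gas phase to a conductor-like polarizable continuum model of acetonitrile at B3LYP-D3(BJ)/def2-SVP, in electronic energy, moves the barrier, counted from the separated molecules, by 0.9 kcal/mol, which counts as about the same. Finally, going from the gas phase to the SMD (solvation model based on density) continuum model of acetonitrile at B3LYP-D3(BJ)/def2-SVP, in electronic energy, moves the barrier, counted from the separated molecules, by 0.1 kcal/mol, which counts as about the same.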